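The forecaster could see the structures and which bonds change, and it could see nothing of the calculation, neither an energy nor a length. Here is the step as drawn: `n1[nH]c(c(-[c:5]2[cH:7][c:3](c3c(c2)[nH]nc3)NC(=O)OC)c1C)C.[CH3:4]>>Cc1n[nH]c(c1[C:5]1C=c2c(=[C:3](NC(=O)OC)[C@@H:7]1[CH3:4])cn[nH]2)C`

In kind, the step is an addition of a small carbon radical to a carbon of a six-membered aromatic ring.

Let us read the substrate off the board. It has a six-membered ring fused to a five-membered ring that holds two neighbouring nitrogens. On the six-membered ring, C3 carries the nitrogen of the methyl carbamate, C5 carries a pyrazole ring with two methyl groups, and C7 sits between them with its hydrogen. The methyl radical brings C4, and C7-C4 forms as the one new bond. In the product C7 carries both that hydrogen and C4, C5 is drawn as the radical carbon, and C3-C7 and C7-C5 are drawn as single bonds.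

The forecaster reasoned that the six-membered ring would give up some stabilisation and that the new carbon-carbon bond would largely repay it. It expected a clearly exothermic step with an early transition state. It thought the methyl radical only weakly polar and fairly unselective, so the barrier should lie close to that for addition to a simple arene. The forecaster reasoned that the nitrogen lone pair at C3 and the pyrazolyl ring at C5 should both help stabilise the unpaired electron in the adduct. It expected the two methyl groups on that pyrazolyl ring to limit its share of the help. The forecaster argued that the fused pyrazole ring would ease the attack further. It concluded that the barrier should come out slightly below that for benzene. The forecaster inferred that an early transition state would leave the forming C7-C4 bond long.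

Now we turn to the calculation. Energies are gas-phase electronic energy, measured from the separated molecules. The source of both geometries and energies is a neural network potential named OrbMol v2.

We take the height of the climb to begin with, and we write down a barrier of 7.0 kcal/mol. The blind guess of 8.0 kcal/mol for the barrier came out 1.0 kcal/mol too high. Next comes a reaction energy of -18.1 kcal/mol between the isolated, relaxed molecules of the two sides. The path was followed from a single initial conformer.

Now the two ring bonds at C7. On the board go C3-C7 at 1.38 Å at the start of the path, beside a C7-C5 separation of 1.41 Å at the path's reactant end. Then we add C3-C7 at 1.41 Å at the saddle, beside a C7-C5 distance of 1.44 Å at the saddle point. Then come C3-C7 at 1.50 Å at the end of the path, beside C7-C5 measuring 1.52 Å at the end of the path.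

For the bond to the methyl carbon we write down C7-C4 at 1.55 Å at the end of the path and C7-C4 at 2.17 Å in the transition state. The forecast of 2.30 Å for C7-C4 proved 0.13 Å too long. The potential imitates ωB97M-V with def2-TZVPD. To match DFT on similar steps, the energy of the separated reactants was raised by four tenths of a kcal/mol.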